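`C=C/[CH:4]=[N+:7](/C)[CH2-:6].CS[C:5]#[C:9]C`

A vinyl group sits on C4, a methyl group sits on N7, and C6 is a bare methylene end. In the second molecule a methylthio group sits on C5 and a methyl group sits on C9. The reaction as drawn is `C=C/[CH:4]=[N+:7](/C)[CH2-:6].CS[C:5]#[C:9]C>>C=C[C@@H:4]1[N:7](C)[CH2:6][C:9](C)=[C:5]1SC`.

The step drawn here, read from left to right, is a 1,3-dipolar cycloaddition of an azomethine ylide to an alkyne.

Partner A is `C=C/[CH:4]=[N+:7](\[CH2-:6])C`, which bears C4, C6 and N7, and partner B is `C[C:9]#[C:5]SC`, which bears C5 and C9.

Which bonds have to change? Two bonds form, C4-C5 and C6-C9. C4-N7 drops to a single bond, and C5-C9 drops from a triple to a double bond. The product holds a five-membered ring.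

Which pair of carbons should take the lead? The forecaster reasoned that the vinyl group would delocalize the anionic character at C4. It reasoned that C6 would therefore be the more nucleophilic end. The forecaster mistakenly thought that the methylthio group would push electrophilic character onto C9, whereas this π donor makes C9 the nucleophilic end of the alkyne. It expected C6-C9 to lead the way and C4-C5 to lag, with C6-C9 the bond further advanced at the transition state. It expected C6-C9 to be the shorter of the two at that point.

How high should the barrier be? The forecaster reasoned that an alkyne with no electron-withdrawing group would gain no help there. It thought that the donating sulfur would add little to that.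

How long are the forming bonds at the transition state? The optimised structure, a saddle point with a single imaginary frequency of 279i cm-1, has lengths of 2.67 Å for C4-C5 and 2.33 Å for C6-C9 at the transition state. As to the distances, the forecast of 2.50 Å for C4-C5 proved 0.17 Å too short. The forecast of 2.20 Å for C6-C9 proved 0.13 Å too short, which counts as a hit.

How far has each bond come? By bond order is meant the Wiberg bond order in the IAO basis, by charge the IAO charge, at B3LYP-D3(BJ)/def2-SVP. C4-C5 has made 14% of its change in bond order at the transition state, and C6-C9 has made 24% of its change in bond order. The other bonds of the ring show C4-N7 with a bond order of 1.30, N7-C6 with a bond order of 1.32 and C5-C9 with a bond order of 2.46. For the sequence of the two forming bonds, the blind forecast that C6-C9 would be further along than C4-C5 at the transition state has the numbers leaning in its favour: they put C6-C9 ahead, though not by enough on every measure for a firm call.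

Where does this point lie on the path? The transition state is early, and the path has a single stage.

Which partner gives up electrons on the way there? Partner A has given up 0.15 e of charge at the transition state, and partner B has taken up 0.15 e of charge at the transition state. The frontier orbitals sit the same way round: the gap from the HOMO of partner A to the LUMO of partner B at B3LYP-D3(BJ)/def2-SVP, 4.4 eV, is smaller than the gap from the HOMO of partner B to the LUMO of partner A at B3LYP-D3(BJ)/def2-SVP, 4.9 eV.

How high is the barrier? Unless something else is named, barriers are counted from the separated molecules and given in electronic energy, in the gas phase, at ωB97M-V/def2-TZVP//B3LYP-D3(BJ)/def2-SVP. The calculation gives a barrier of 0.5 kcal/mol above the separated molecules, in electronic energy at ωB97M-V/def2-TZVP//B3LYP-D3(BJ)/def2-SVP in the gas phase. The same saddle point stands at a barrier of 6.1 kcal/mol above the complex of the two partners, in electronic energy at ωB97M-V/def2-TZVP//B3LYP-D3(BJ)/def2-SVP in the gas phase. The blind forecast of 11.0 kcal/mol for the barrier in electronic energy above the separated molecules at ωB97M-V/def2-TZVP//B3LYP-D3(BJ)/def2-SVP in the gas phase proved 10.5 kcal/mol too high.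

What does it cost to bend each partner into shape? Here the electronic distortion energy of partner A at B3LYP-D3(BJ)/def2-SVP in the gas phase, 5.1 kcal/mol, is smaller than that of partner B, 7.9 kcal/mol. The two partners meet in that shape with an electronic interaction energy of -15.0 kcal/mol between the two distorted partners at the transition state at B3LYP-D3(BJ)/def2-SVP in the gas phase.

Where does the step end? It closes with a -82.6 kcal/mol reaction energy between the separate, relaxed molecules of the two sides, in electronic energy at ωB97M-V/def2-TZVP//B3LYP-D3(BJ)/def2-SVP in the gas phase.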